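`CC(=O)/[CH:5]=[N+:4](/C)[O-:1].C1CC([CH:2]=[CH2:7])C1`

Start with the ring of five atoms in which the bonds change: O1, N4 and C5 on one molecule, C2 and C7 on the other. What I want from any drawing is what joins to what, so here is the reaction as drawn: `CC(=O)/[CH:5]=[N+:4](/C)[O-:1].C1CC([CH:2]=[CH2:7])C1>>CC(=O)[C@@H:5]1[N:4](C)[O:1][CH2:7][C@H:2]1C1CCC1`.

As drawn, from left to right, this step is a 1,3-dipolar cycloaddition of a nitrone to an alkene.

On the left stands `CC(=O)/[CH:5]=[N+:4](/C)[O-:1]`. N4 carries the formal positive charge and a methyl group, O1 carries the formal negative charge, and C5 is double-bonded to N4 and carries the acetyl group. Its partner is `C1CC([CH:2]=[CH2:7])C1`, where C2 bears the cyclobutyl group and C7 is the methylene end of the double bond. On the right stands `CC(=O)[C@@H:5]1[N:4](C)[O:1][CH2:7][C@H:2]1C1CCC1`. Two bonds form, C5-C2 and O1-C7. C5-N4 drops to a single bond, and so does C2-C7. N4 and O1 stay joined, so the new ring runs from O1 through N4, C5, C2 and C7 and back to O1. The methyl, acetyl and cyclobutyl groups all stay on the atoms that held them, and C5 and C2 are both drawn with a defined configuration. The path followed here is the endo one, with the carbonyl group on C5 s-trans.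

What follows is electronic energy at B3LYP-D3(BJ)/def2-SVP in the gas phase, with each barrier counted from the complex of the two partners, wherever nothing else is named. Bond orders are Wiberg bond orders in the IAO basis.

Where on the path does the transition state lie? 53% of the stretch of the path in which the bonds change lies before the transition state. How far have the bond changes come at that point? Judged by how far the bond changes have come at the transition state, 42% on average (under 40% early, over 60% late), the transition state is central; the per cent of the stretch says where it lies on the way, which is another measure.

The two bonds to look at there are C5-C2 and O1-C7: 53% of the way along the stretch of the path in which the bonds change, the electronic energy at B3LYP-D3(BJ)/def2-SVP in the gas phase lies 16.3 kcal/mol above the complex of the two partners; C5-C2 measures 2.18 Å (bond order 0.39), O1-C7 measures 2.02 Å (0.41). For the climb, the calculation gives a barrier of 16.3 kcal/mol at B3LYP-D3(BJ)/def2-SVP in the gas phase, in electronic energy, above the complex of the two partners. Right beside it stands a barrier of 18.5 kcal/mol at ωB97M-V/def2-TZVP//B3LYP-D3(BJ)/def2-SVP in the gas phase, in electronic energy, above the complex of the two partners.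

Which of the two new bonds has come further at the transition state? At the transition state, O1-C7 and C5-C2 are about equally far along. And do they change together over the path, or one after the other? Along the path O1-C7 and C5-C2 change together. The path runs in one stage.

At which point is each new bond half changed? O1-C7 is half changed at 58% of the stretch of the path in which the bonds change, and C5-C2 is half changed at 60% of that stretch.

Now back to the atoms of the ring, with C5-C2 and O1-C7 once again the bonds to read: 98% of the way along the stretch of the path in which the bonds change, the electronic energy at B3LYP-D3(BJ)/def2-SVP in the gas phase lies 11.0 kcal/mol below the complex of the two partners; C5-C2 measures 1.66 Å (bond order 0.89), O1-C7 measures 1.53 Å (0.90).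

The point at 98% of that stretch is not the path's end: its energy stands 8.9 kcal/mol above the minimum at the product end of the path. The step as a whole comes to a reaction energy of -19.9 kcal/mol at B3LYP-D3(BJ)/def2-SVP in the gas phase, in electronic energy, between the minima at the two ends of the path.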